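`F[C:2]1=[CH:6][CH:7]=[CH:1][C@H:5]1[SiH3:9]>>F[C:2]1([SiH3:9])[CH:6]=[CH:7][CH:1]=[CH:5]1`

`Fc1ccc([C:2]2=[CH:6][CH:7]=[CH:1][C@@H:5]2[SiH3:9])cc1>>Fc1ccc([C:2]2([SiH3:9])[CH:6]=[CH:7][CH:1]=[CH:5]2)cc1`

As drawn, from left to right, either reaction is a [1,5]-sigmatropic shift of a silyl group around a cyclopentadiene ring.

Same in both: a five-membered carbon ring bearing a silyl group. Going round the ring, the atoms are C2, C6, C7, C1 and C5, with C2-C6 and C7-C1 drawn as double bonds. C5 is the saturated ring atom, bonded to C1 and C2, and it carries one hydrogen and the silyl group through Si9. The fluoro member and the 4-fluorophenyl member share all of this. In both, Si9-C2 forms and Si9-C5 breaks, which puts the silyl group on the ring neighbour of its starting carbon. In the ring, C5-C1 rises to a double bond, C6-C7 rises to a double bond, C2-C6 drops to a single bond and C7-C1 drops to a single bond. The one change between the members is the group on C2: a fluorine atom in the fluoro member, and in the 4-fluorophenyl member a benzene ring with fluorine at the position opposite C2. That group sits directly on a reacting atom, the carbon that takes up the new bond to Si9. Each product is again a cyclopentadiene: C2 is now the saturated ring atom, carrying the silyl group and the varied group, and C5 keeps its hydrogen as a doubly bonded ring carbon.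

Gaps of 1.0 kcal/mol or less are left uncalled; the two barriers have the same kind of zero: the reactant at its lowest located minimum; the numbers compared are electronic energies at B3LYP-D3(BJ)/def2-SVP; no structure is optimised anew in the solvent model: the geometries are the gas-phase ones.

In the gas phase, the fluoro member has a barrier of 19.8 kcal/mol and the 4-fluorophenyl member one of 17.1 kcal/mol: the 4-fluorophenyl member has the lower barrier, by 2.7 kcal/mol.

The fluoro member comes to a barrier of 19.8 kcal/mol in a conductor-like polarizable continuum model of toluene, the 4-fluorophenyl member to one of 17.1 kcal/mol; the 4-fluorophenyl member's is the lower by 2.7 kcal/mol.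

From the gas phase to the conductor-like model of toluene the fluoro member's barrier moves by 0.0 kcal/mol and the 4-fluorophenyl member's by 0.0 kcal/mol: taken as the 4-fluorophenyl member's barrier less the fluoro member's, the gap is -2.7 kcal/mol before the change and after, the same to the tenth.

Taking the counted pairs of the class together, 117 pairs of 92 reactions, a single barrier moves by a median of 0.0 kcal/mol, the gap of a pair by a median of 0.1 kcal/mol, signs left aside; eight of ten gaps stay within 0.2 kcal/mol; of the 89 pairs whose gap is called in the gas phase, the order in the conductor-like model of toluene is the same in 86, the reverse in none and too close to call in 3; the class's count takes in this pair too.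

With a further pair of the class in view, the gap in the gas phase stands for the gap in the conductor-like model of toluene, give or take 0.2 kcal/mol in eight cases of ten; the barriers themselves move no further in this class: 0.0 kcal/mol in the median against 0.1 kcal/mol; the 0.2 kcal/mol comes from the spread of the gaps' moves and says nothing of the error of the continuum model.

This pair's own move of the gap, 0.0 kcal/mol, lies within the 0.2 kcal/mol that covers eight cases of ten; the 4-fluorophenyl member has the lower barrier in the gas phase and in the conductor-like model of toluene alike: the order holds.

How often such an estimate holds was counted on some computed cases of the class; for further cases it may hold less often.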